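`[CH2:7]=[N+:1]=[N-:9].CS[C:2](C)=[CH2:6]>>CS[C:2]1(C)[CH2:7][N:1]=[N:9][CH2:6]1`

`[CH2:7]=[N+:1]=[N-:9].C[C:2]([N+](=O)[O-])=[CH2:6]>>C[C:2]1([N+](=O)[O-])[CH2:7][N:1]=[N:9][CH2:6]1`

Read from left to right, both reactions drawn here are of one class: each is a 1,3-dipolar cycloaddition of a diazo compound to an alkene.

Single change between the two: the methylthio member has a methylthio group on C2 of the alkene, and the nitro member has a nitro group on that same atom. Everything else in the drawings is identical. Each alkene is a propene: C2 also carries a methyl group, and C6 is the terminal methylene carbon, double-bonded to C2. The partner in both is diazomethane, with carbon C7 bonded to the central nitrogen N1, and N1 bonded to the terminal nitrogen N9. Two bonds form, C7-C2 and N9-C6, and no bond is drawn as breaking. C7-N1 drops to a single bond, and C2-C6 drops to a single bond. The changed group stands on an atom that receives one of the new bonds. Each product is a five-membered ring running C2, C7, N1, N9, C6, with a double bond between N1 and N9; C2 keeps its methyl group and the varied group.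

Both media use one set of geometries, optimised in the gas phase; the barriers are given in electronic energy, all of them at B3LYP-D3(BJ)/def2-SVP; for either member a barrier is the height above the separated molecules; two barriers that lie 1.0 kcal/mol or less apart count as too close to call.

In the gas phase, the methylthio member has a barrier of 14.4 kcal/mol and the nitro member one of 9.6 kcal/mol: the nitro member has the lower barrier, by 4.8 kcal/mol.

For the methylthio member the barrier in a conductor-like polarizable continuum model of acetonitrile is 15.6 kcal/mol, for the nitro member it is 9.7 kcal/mol, a gap of 5.9 kcal/mol with the nitro member as the lower.

The barriers move by +1.2 kcal/mol for the methylthio member and by +0.1 kcal/mol for the nitro member between the gas phase and the conductor-like model of acetonitrile: the gap (the nitro member's barrier less the methylthio member's) goes from -4.8 kcal/mol to -5.9 kcal/mol and so moves by 1.1 kcal/mol.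

Taking the counted pairs of the class together, 122 pairs of 141 reactions, a single barrier moves by a median of 0.8 kcal/mol, the gap of a pair by a median of 0.5 kcal/mol, signs left aside; eight of ten gaps stay within 1.1 kcal/mol; counted over the 101 pairs whose gap is called in the gas phase: the same order in the conductor-like model of acetonitrile in 96, the other order in none, too close to call in 5; the count takes in this pair too.

For a further pair of this class, what the gap is in the gas phase serves as the estimate in the conductor-like model of acetonitrile, and eight of ten stay within 1.1 kcal/mol of that; against a gap's 0.5 kcal/mol, a barrier's own median move is 0.8 kcal/mol: more, but not twice as much; these numbers leave aside how near the continuum model comes to the truth.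

The gap of this pair moves by 1.1 kcal/mol, which lies within the 1.1 kcal/mol that covers eight cases of ten; and the order stands: the lower barrier is the nitro member's in the gas phase and in the conductor-like model of acetonitrile.

How often such an estimate holds was counted on some computed cases of the class; for further cases it may hold less often.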